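We begin with what sits where on the ring in `CO[C:3](=O)[C@@:6]1(C)[CH:7]=[CH:4][C:5](c2cc(F)cc(F)c2)=[CH:1]1>>CO[C:3](=O)[C@H:1]1[C:6](C)=[CH:7][CH:4]=[C:5]1c1cc(F)cc(F)c1`. On the left the ring has five carbons and one quaternary centre. That centre is C6, and it carries the methyl group and the ester group, whose carbonyl carbon is C3. Its ring neighbour C1 carries one hydrogen. C5, the next atom round, carries the difluorophenyl ring, and C4 links C5 to C7. The drawn ring double bonds are C7-C4 and C5-C1.

On the right the ester group sits on C1 beside that hydrogen, while C6 keeps its methyl group and becomes an alkene carbon. We read off the drawing that C3-C1 forms and C3-C6 breaks. C6-C7 rises to a double bond, and C5-C4 rises to a double bond. C1-C5 drops to a single bond, and C4-C7 drops to a single bond.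

As drawn, from left to right, this step is a [1,5]-sigmatropic shift of an acyl group around a cyclopentadiene ring.

The forecaster thought the ester carbon a good migrating group. It reasoned that the carbonyl could accept electron density from the ring in the transition state. The forecaster pictured C3 partially bonded to both C6 and C1 at once. It argued that the barrier should be distinctly lower than for a plain alkyl migration. The forecaster judged the step to be close to thermoneutral or mildly downhill. It reasoned that such a shift should have its transition state near the midpoint, with the forming and breaking bonds of comparable length. It concluded that the path should run in a single stage and that neither bond change should lead.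

Now we turn to the calculation. What follows is electronic energy at B3LYP-D3(BJ)/def2-SVP in the gas phase wherever nothing else is named, with each barrier counted from the minimum at the reactant end of the path. Charges are IAO charges and bond orders are Wiberg bond orders in the IAO basis.

Let us look at C3 and its two ring partners, C6 and C1: 4% into the stretch of the path in which the bonds change, the electronic energy at B3LYP-D3(BJ)/def2-SVP in the gas phase stands at 7.9 kcal/mol above the minimum at the reactant end of the path; C3-C1 is 2.26 Å long (bond order 0.06), C3-C6 is 1.57 Å long (0.86).

Where does the transition state lie? The transition state comes at 56% of the stretch of the path in which the bonds change. The blind forecast that the transition state would be central holds: judged by how far the bond changes have come at the transition state, 48% on average (under 40% early, over 60% late), the transition state is central; the per cent of the stretch says where it lies on the way, which is another measure.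

How do C3-C1 and C3-C6 run along the path? C3-C1 reaches half of its change at 58% of the stretch of the path in which the bonds change, and C3-C6 reaches half of its change at 55% of that stretch. The blind forecast that the two bonds would change together along the path is left without a verdict here. The forecast that the path would run in one stage holds: the path runs in one stage.

How high is the saddle point? The calculation gives a 29.1 kcal/mol barrier in electronic energy above the minimum at the reactant end of the path at ωB97M-V/def2-TZVP//B3LYP-D3(BJ)/def2-SVP in the gas phase. The profile along the path has a 26.4 kcal/mol barrier in electronic energy above the minimum at the reactant end of the path at B3LYP-D3(BJ)/def2-SVP in the gas phase. The blind forecast of 24.0 kcal/mol for the barrier in electronic energy above the minimum at the reactant end of the path at B3LYP-D3(BJ)/def2-SVP in the gas phase was 2.4 kcal/mol too low.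

We return to C3-C1 and C3-C6 on the far side of the saddle point: 74% into the stretch of the path in which the bonds change, the electronic energy at B3LYP-D3(BJ)/def2-SVP in the gas phase stands at 17.2 kcal/mol above the minimum at the reactant end of the path; C3-C1 is 1.70 Å long (bond order 0.73), C3-C6 is 2.06 Å long (0.16). The point at 74% of that stretch is not the path's end: its energy stands 23.4 kcal/mol above the minimum at the product end of the path. The calculation gives a -6.2 kcal/mol reaction energy in electronic energy between the minima at the two ends of the path at B3LYP-D3(BJ)/def2-SVP in the gas phase.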